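Start with what the drawing alone allows. The two reactants are `[OH-:8]` and `C#C[CH2:5][Br:2]`. O8 carries a formal negative charge and one hydrogen. C5 is a methylene carbon bonded to Br2 on one side and to an alkyne carbon on the other; that alkyne ends in a carbon bearing a hydrogen. The products are `C#C[CH2:5][OH:8]` and `[Br-:2]`: the alkyne unit is drawn as it was, C5 now holds O8, and the negative charge stands on Br2. Two bonds are involved. O8-C5 forms. C5-Br2 breaks.

The drawing says nothing beyond that, and several things have to be known. How high is the barrier? Where on the path does the transition state lie? Do the two bonds change in one stage or in separate ones? What do the two distances at C5 look like near the top, and what near the product end?

None of these can be taken up until the terms are fixed. On the energies, what follows is electronic energy at B3LYP-D3(BJ)/ma-def2-SVP (with p functions on hydrogen) in a conductor-like polarizable continuum model of acetonitrile wherever nothing else is named, with each barrier counted from the complex of the two partners; the geometries were optimised in that medium too. On the bonds, the bond orders are of Wiberg's kind, in the IAO basis.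

Begin on the reactant side and look at the two contacts of C5, to the oxygen and to the bromine. In the calculation, 26% into the stretch of the path in which the bonds change, the electronic energy at B3LYP-D3(BJ)/ma-def2-SVP (with p functions on hydrogen) in a conductor-like polarizable continuum model of acetonitrile stands at 4.3 kcal/mol above the complex of the two partners; O8-C5 is 2.48 Å long (bond order 0.15), C5-Br2 is 2.21 Å long (0.71).

A sceptic then asks where the top is. The computed path has its answer: the transition state lies at 35% of the stretch of the path in which the bonds change. As for a verdict on that position, judged by how far the bond changes have come, the transition state is early.

What is the height there? The path's own level yields a 4.8 kcal/mol barrier in electronic energy above the complex of the two partners at B3LYP-D3(BJ)/ma-def2-SVP (with p functions on hydrogen) in a conductor-like polarizable continuum model of acetonitrile. One functional is one opinion, and a second one on the same geometries yields a 6.3 kcal/mol barrier in electronic energy above the complex of the two partners at ωB97M-V/def2-TZVP//B3LYP-D3(BJ)/ma-def2-SVP (with p functions on hydrogen) in a conductor-like polarizable continuum model of acetonitrile.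

Next comes the question of stages, which concerns the whole stretch and not a single place on it. Here along the path the bonds change in one stage. For each bond the calculation also marks a midpoint of its change: O8-C5 reaches half of its change at 57% of the stretch of the path in which the bonds change, and C5-Br2 reaches half of its change at 45% of that stretch.

What remains is the product end. The things to look at there are the same two contacts of C5, and the energy against the starting complex. Close to the end of the stretch the optimised path shows this state of the molecule: 95% into the stretch of the path in which the bonds change, the electronic energy at B3LYP-D3(BJ)/ma-def2-SVP (with p functions on hydrogen) in a conductor-like polarizable continuum model of acetonitrile stands at 32.8 kcal/mol below the complex of the two partners; O8-C5 is 1.57 Å long (bond order 0.87), C5-Br2 is 2.88 Å long (0.05).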